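`CC(C)/[CH:6]=[S+:4]/[O-:2].C[Si](C)(C)[C:7]#[CH:9]>>CC(C)[C@H:6]1[S:4][O:2][CH:9]=[C:7]1[Si](C)(C)C`

`CC(C)/[CH:6]=[S+:4]/[O-:2].c1cc([C:7]#[CH:9])ccn1>>CC(C)[C@H:6]1[S:4][O:2][CH:9]=[C:7]1c1ccncc1`

As drawn, from left to right, either reaction is a 1,3-dipolar cycloaddition of a sulfine (a thiocarbonyl oxide) to an alkyne.

Both the trimethylsilyl member and the 4-pyridyl member start from the same sulfine: an isopropyl group on C6, C6 double-bonded to S4, and S4 carrying O2, with a formal plus charge on sulfur and a formal minus charge on oxygen. The partner in each is a terminal alkyne, with a hydrogen on C9 and the varied group on C7. Two bonds form in both reactions: C6-C7 joins the sulfine carbon to the substituted alkyne carbon, and O2-C9 joins the oxygen to the terminal alkyne carbon. No link between two atoms is cut outright: C6-S4 drops to a single bond, and C7-C9 goes from a triple bond to a double bond. The one group that changes is the one on C7. In the trimethylsilyl member, C7 carries a silicon with three methyl groups; in the 4-pyridyl member, C7 carries a pyridine ring, attached through the ring carbon opposite the nitrogen. Either group sits directly on a reacting atom, one that gains a bond. Each product is a neutral five-membered ring of C6, S4, O2, C9 and C7, with the isopropyl group on C6, a hydrogen on C9, and the trimethylsilyl or 4-pyridyl group on C7.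

At 1.0 kcal/mol or less a gap counts as too close to call; the geometries come from B3LYP-D3(BJ)/def2-SVP for both levels; the barriers are told in electronic energy, in the gas phase; either member's barrier starts from the separated molecules.

The trimethylsilyl member's barrier stands at 9.6 kcal/mol and the 4-pyridyl member's at 8.4 kcal/mol at B3LYP-D3(BJ)/def2-SVP; between the two lies a gap of 1.2 kcal/mol, the 4-pyridyl member being the lower.

The barriers at B3LYP-D3(BJ)/def2-TZVP are 17.9 kcal/mol for the trimethylsilyl member and 17.3 kcal/mol for the 4-pyridyl member: the two lie 0.6 kcal/mol apart, too close to call.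

Between B3LYP-D3(BJ)/def2-SVP and B3LYP-D3(BJ)/def2-TZVP the two barriers move by +8.3 kcal/mol (the trimethylsilyl member) and +8.9 kcal/mol (the 4-pyridyl member); with its sign, as the 4-pyridyl member's barrier less the trimethylsilyl member's, the gap reads -1.2 kcal/mol and then -0.6 kcal/mol: a move of 0.6 kcal/mol.

Taking the counted pairs of the class together, 562 pairs of 457 reactions, a gap moves by 0.6 kcal/mol in the median where a barrier moves by 8.1 kcal/mol (sizes alone), and by 1.0 kcal/mol or less in eight pairs of ten; the order that is called at B3LYP-D3(BJ)/def2-SVP, in 276 pairs, stands at B3LYP-D3(BJ)/def2-TZVP in 217, is turned round in none and is too close to call in 59; this pair is among those counted.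

As for a further pair of this class, the gap at B3LYP-D3(BJ)/def2-SVP stands for the gap at B3LYP-D3(BJ)/def2-TZVP, give or take 1.0 kcal/mol in eight cases of ten; a single barrier is another matter: its median move, 8.1 kcal/mol, is at least twice the gap's, 0.6 kcal/mol; what is counted is how the change of level carries through a pair, not the error of either level.

The gap of this pair moves by 0.6 kcal/mol, which lies within the 1.0 kcal/mol of eight in ten; and the order that is called at B3LYP-D3(BJ)/def2-SVP cannot be called at B3LYP-D3(BJ)/def2-TZVP.

How often such an estimate holds was counted on some computed cases of the class; for further cases it may hold less often.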